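`c1coc([C:2](CCC/[CH:6]=[CH:5]/[CH:1]=[CH2:9])=[CH2:4])n1`

A: The bonds to make are C9-C4 and C6-C2, in `c1coc([C:2](CCC/[CH:6]=[CH:5]/[CH:1]=[CH2:9])=[CH2:4])n1>>c1coc([C@@:2]23CCC[C@@H:6]2[CH:5]=[CH:1][CH2:9][CH2:4]3)n1`.

B: And the bonds that change without being made?

A: Nothing is drawn as breaking. C1-C5 rises to a double bond, while C9-C1, C5-C6 and C4-C2 each drop to a single bond.

B: Which ends meet?

A: C4 is the methylene end of the alkene on C2, and C9 is the methylene end of the alkene at the far end of the chain. C6 is linked to C2 through three methylene groups.

B: What does the drawn product hold, then?

A: A new six-membered ring of C2, C4, C9, C1, C5 and C6, with its double bond at C1-C5, fused along C6-C2 to an all-carbon five-membered ring. C2 carries the oxazole ring on both sides of the arrow.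

A: The step drawn here, read from left to right, is an intramolecular Diels-Alder reaction.

B: Where do the geometries come from?

A: The saddle point and the minima on both sides were optimised at B3LYP-D3(BJ)/def2-SVP. At the saddle point, the ring fusion at C6-C2 is cis.

B: And the other levels?

A: ωB97X-D/def2-SVP and ωB97X-D/def2-TZVP are single points on those geometries.

B: What does going to each of them do to the barrier? And how high is the barrier at each?

A: Energies are given in electronic energy at B3LYP-D3(BJ)/def2-SVP in the gas phase, unless something else is named, and a barrier is counted from the reactant at its lowest located minimum.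

B: Then the shifts. Begin with the level that shares the basis set of the geometry's level.

A: Set against B3LYP-D3(BJ)/def2-SVP, ωB97X-D/def2-SVP//B3LYP-D3(BJ)/def2-SVP raises the barrier, counted from the reactant at its lowest located minimum, by 4.1 kcal/mol, both in electronic energy in the gas phase.

B: And the level with the other basis set?

A: Set against B3LYP-D3(BJ)/def2-SVP, ωB97X-D/def2-TZVP//B3LYP-D3(BJ)/def2-SVP raises the barrier, counted from the reactant at its lowest located minimum, by 7.5 kcal/mol, both in electronic energy in the gas phase.

B: Now the barriers themselves, level by level.

A: On the geometries optimised at B3LYP-D3(BJ)/def2-SVP, the saddle point's and those of the minima on both sides, the barrier in electronic energy above the reactant at its lowest located minimum in the gas phase comes to 20.5 kcal/mol at B3LYP-D3(BJ)/def2-SVP, 24.7 kcal/mol at ωB97X-D/def2-SVP and 28.0 kcal/mol at ωB97X-D/def2-TZVP.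

B: That leaves the two ends of the path. What lies between the open chain and the fused rings at each level?

A: The step from the chain to the rings carries a -30.6 kcal/mol reaction energy in electronic energy between the separate, relaxed molecules of the two sides at B3LYP-D3(BJ)/def2-SVP in the gas phase.

B: And the next level?

A: Next comes a -40.0 kcal/mol reaction energy in electronic energy between the separate, relaxed molecules of the two sides at ωB97X-D/def2-SVP//B3LYP-D3(BJ)/def2-SVP in the gas phase.

B: And the remaining one?

A: There the calculation arrives at a -33.9 kcal/mol reaction energy in electronic energy between the separate, relaxed molecules of the two sides at ωB97X-D/def2-TZVP//B3LYP-D3(BJ)/def2-SVP in the gas phase.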